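`[CH3:6][OH:5].COC/[N:1]=[CH:2]/c1ccccc1`

The imine carbon C2 bears a phenyl group and the imine nitrogen N1 bears a methoxymethyl group, whose ether oxygen stands one carbon away from N1. The alcohol carries H5 on O5 and H6 among the three hydrogens on C6. The reaction as drawn is `[CH3:6][OH:5].COC/[N:1]=[CH:2]/c1ccccc1>>[CH2:6]=[O:5].COC[NH:1][CH2:2]c1ccccc1`. The step drawn here, read from left to right, is an uncatalysed transfer of two hydrogens from an alcohol to an imine. H6-C6 breaks and O5-H5 breaks, H6-C2 forms and H5-N1 forms; C2-N1 drops to a single bond and C6-O5 rises to a double bond.

The forecaster pictured both hydrogens moving at once through a cyclic arrangement. It reasoned that no metal or acid was there to mediate the exchange. It argued that charge separation at the saddle point would add to the cost of the transfer. A neutral hydride moving to a weakly electrophilic carbon should add to that cost as well. The forecaster reasoned that making formaldehyde from the alcohol would cost more than saturating the conjugated imine would recover. It concluded that the products would lie above the reactants.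

The question now is how high the saddle point lies. The level is ωB97M-V/def2-TZVP//B3LYP-D3(BJ)/def2-SVP in the gas phase and the energies are given in electronic energy, unless something else is named; a barrier is counted from the separated molecules. The calculation gives a barrier in electronic energy above the separated molecules at ωB97M-V/def2-TZVP//B3LYP-D3(BJ)/def2-SVP in the gas phase that comes to 30.7 kcal/mol. The blind forecast of 36.0 kcal/mol for the barrier in electronic energy above the separated molecules at ωB97M-V/def2-TZVP//B3LYP-D3(BJ)/def2-SVP in the gas phase lies 5.3 kcal/mol over the calculated value.

That figure belongs to one kind of energy, and the other kinds come next in turn. With zero-point energy included, the step has a barrier in electronic energy with zero-point energy above the separated molecules at ωB97M-V/def2-TZVP//B3LYP-D3(BJ)/def2-SVP in the gas phase that comes to 29.3 kcal/mol. Passing to enthalpy, the step shows a barrier in enthalpy above the separated molecules at ωB97M-V/def2-TZVP//B3LYP-D3(BJ)/def2-SVP in the gas phase that comes to 28.3 kcal/mol. The term of activation that enters a rate constant counts the thermal motion and the entropy of the molecules along with the height of the saddle point. The step then carries a barrier in free energy (harmonic, 1 atm) above the separated molecules at ωB97M-V/def2-TZVP//B3LYP-D3(BJ)/def2-SVP in the gas phase that comes to 40.7 kcal/mol. Next in the series is a barrier in free energy (low modes after Grimme, 1 atm) above the separated molecules at ωB97M-V/def2-TZVP//B3LYP-D3(BJ)/def2-SVP in the gas phase that comes to 41.5 kcal/mol. The change of standard state yields a barrier in free energy (harmonic, 1 M) above the separated molecules at ωB97M-V/def2-TZVP//B3LYP-D3(BJ)/def2-SVP in the gas phase that comes to 38.8 kcal/mol and a barrier in free energy (low modes after Grimme, 1 M) above the separated molecules at ωB97M-V/def2-TZVP//B3LYP-D3(BJ)/def2-SVP in the gas phase that comes to 39.6 kcal/mol.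

Now the level of theory. Keeping the structures of the saddle point and of the minima on both sides as B3LYP-D3(BJ)/def2-SVP gave them, the barrier in electronic energy above the separated molecules in the gas phase is 20.5 kcal/mol at B3LYP-D3(BJ)/def2-SVP, 29.0 kcal/mol at B3LYP/6-31G(d), 25.6 kcal/mol at B3LYP-D3(BJ)/def2-TZVP and 30.7 kcal/mol at ωB97M-V/def2-TZVP. Set against B3LYP-D3(BJ)/def2-SVP, B3LYP/6-31G(d)//B3LYP-D3(BJ)/def2-SVP raises the barrier, counted from the separated molecules, by 8.5 kcal/mol, both in electronic energy in the gas phase. Likewise, set against B3LYP-D3(BJ)/def2-SVP, B3LYP-D3(BJ)/def2-TZVP//B3LYP-D3(BJ)/def2-SVP raises the barrier, counted from the separated molecules, by 5.1 kcal/mol, both in electronic energy in the gas phase.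

What remains is where the step leads. The step has a reaction energy of 0.6 kcal/mol in electronic energy between the separate, relaxed molecules of the two sides at ωB97M-V/def2-TZVP//B3LYP-D3(BJ)/def2-SVP in the gas phase. The blind forecast of 4.0 kcal/mol for the reaction energy in electronic energy between the separate, relaxed molecules of the two sides at ωB97M-V/def2-TZVP//B3LYP-D3(BJ)/def2-SVP in the gas phase lies 3.4 kcal/mol over the calculated value. The path has a reaction energy of 3.3 kcal/mol in electronic energy between the minima at the two ends of the path at ωB97M-V/def2-TZVP//B3LYP-D3(BJ)/def2-SVP in the gas phase. The path also has a reaction energy of 6.5 kcal/mol in electronic energy between the minima at the two ends of the path at B3LYP-D3(BJ)/def2-SVP in the gas phase.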